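`[H]/N=C(\C)[N@H+:6]([C:5]#C)[CH2-:2]`

C2-C5 and N6-C5 are the two bonds at issue in `[H]/N=C(\C)[N@H+:6]([C:5]#C)[CH2-:2]>>[H]/N=C(\C)[NH:6][CH2:2][C:5]#C`. In this step, as in every member of its class, a carbon-carbon bond forms and a carbon-nitrogen bond breaks; the members are steps that start from one molecule, all from a public data set and recomputed here. Membership goes by the changing bonds and by which of them share an atom, not by what else the molecule bears; the largest member has 10 non-hydrogen atoms.

The reactant is an open-chain molecule, neutral overall, that carries two opposite formal charges on directly bonded atoms: the positive one on N6, the negative one on C2. C2 is a methylene carbon with two hydrogens, and N6 is its one non-hydrogen neighbour. N6 bears four substituents as drawn: C2, one hydrogen, the alkyne carbon C5, and the carbon of an imine unit that also carries a methyl group and whose nitrogen bears one hydrogen. C5 has N6 on one side and, on the other, a triple bond to a terminal carbon with its hydrogen. The two changing bonds share C5. N6-C5 breaks, and C2-C5 forms in the same step, between the negatively charged methylene carbon and the alkyne carbon. The product is a neutral amidine with both formal charges gone: the new C2-C5 bond gives C2 the neighbours N6 and C5, which makes a propargyl group on N6, and N6 bears C2, its hydrogen and the imine carbon.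

In this class one molecule passes through the saddle point; level, geometries and harmonic frequencies: B3LYP-D3(BJ)/def2-SVP; an ideal gas, 298.15 K, 1 atm; barriers count from the minimum at the reactant end of the path. Zero-point energy, thermal enthalpy and entropy all change on the way up; the first two changes, and minus the temperature times the third, make the electronic barrier a free energy of activation. The electronic barrier of this step, 7.9 kcal/mol, becomes 7.6 kcal/mol in free energy: the correction amounts to -0.3 kcal/mol. In the 135 steps counted for this class the median correction is -1.6 kcal/mol, four in five from -3.1 kcal/mol to -0.2 kcal/mol; this step's correction lies inside that range. With only the electronic barrier of a further step in hand: take off 1.6 kcal/mol, keep 1.5 kcal/mol as margin; at least four of five counted steps lay inside. What the median correction gives here, 6.3 kcal/mol, misses the computed 7.6 kcal/mol by 1.3 kcal/mol: inside the margin.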